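`O=C1CC[N+:8](=[CH2:2])[N-:7]1.C/[CH:6]=[CH:4]\C=O`

Notes to self, so I can rebuild this step later. C2 is a methylene end, double-bonded to N8, and N8 carries the positive formal charge. N7, right next to N8, carries the negative formal charge and is also bonded to a carbonyl carbon. The ring of this molecule is five-membered, with a carbonyl group and two methylene groups in it. On the alkene, C6 bears a methyl group and C4 bears a formyl group, and the two groups stand cis across C4-C6. Written out, the reaction is `O=C1CC[N+:8](=[CH2:2])[N-:7]1.C/[CH:6]=[CH:4]\C=O>>C[C@H:6]1[N:7]2C(=O)CC[N:8]2[CH2:2][C@H:4]1C=O`.

The step drawn here, read from left to right, is a 1,3-dipolar cycloaddition of an azomethine imine to an alkene.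

Reading the two sides against each other: C2-C4 forms and N7-C6 forms, so C2 ends up bonded to the formyl-bearing carbon and N7 to the methyl-bearing carbon. C2-N8 drops to a single bond, and C4-C6 drops to a single bond as well. Both formal charges are gone on the right-hand side. That side has two five-membered rings sharing a nitrogen-nitrogen bond. The formyl group stays on C4 and the methyl group stays on C6. The path studied here runs through an exo, s-trans transition state, with the formyl group as the reference group.

By bond order is meant the Wiberg bond order in the IAO basis. The level is B3LYP-D3(BJ)/def2-SVP in the gas phase, the energies are given in electronic energy and a barrier is counted from the complex of the two partners, unless something else is named.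

Where does the transition state lie on the path? The transition state comes at 49% of the stretch of the path in which the bonds change. Now C2 and C4, N7 and C6: once 49% of the stretch of the path in which the bonds change lies behind, the electronic energy at B3LYP-D3(BJ)/def2-SVP in the gas phase has come to 15.2 kcal/mol above the complex of the two partners; C2-C4 measures 2.23 Å (bond order 0.34), N7-C6 measures 2.12 Å (0.36).

How high is the barrier? It comes out as a barrier of 15.2 kcal/mol in electronic energy above the complex of the two partners at B3LYP-D3(BJ)/def2-SVP in the gas phase. Beside it stands a barrier of 16.7 kcal/mol in electronic energy above the complex of the two partners at ωB97M-V/def2-TZVP//B3LYP-D3(BJ)/def2-SVP in the gas phase.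

How far have the two forming bonds come at the transition state, going by bond order? The two forming bonds have made 36% of their change in bond order at the transition state, on average: by that measure (under 40% early, over 60% late) it is early; where it lies on the way, in per cent of the stretch, is another measure. The path has a single stage.

Then C2-C4 and N7-C6 again: once 96% of the stretch of the path in which the bonds change lies behind, the electronic energy at B3LYP-D3(BJ)/def2-SVP in the gas phase has come to 14.0 kcal/mol below the complex of the two partners; C2-C4 measures 1.59 Å (bond order 0.92), N7-C6 measures 1.57 Å (0.89).

The point at 96% of that stretch is not the path's end: its energy stands 9.3 kcal/mol above the minimum at the product end of the path. The step has a reaction energy that comes to -23.3 kcal/mol in electronic energy between the minima at the two ends of the path at B3LYP-D3(BJ)/def2-SVP in the gas phase.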